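`C[Si](C)(C)O[C:9]1=[C:2](C)[CH2:4]O[CH2:8]1`

What does swapping the group on C9, trimethylsiloxy against phenoxy, do to the loss of dihydrogen from this ring? Note to self: start from the drawing. The trimethylsiloxy member reacts as `C[Si](C)(C)O[C:9]1=[C:2](C)[CH2:4]O[CH2:8]1>>C[Si](C)(C)O[c:9]1[c:2](C)[cH:4]o[cH:8]1.[H][H]`. The phenoxy member starts from `C[C:2]1=[C:9](Oc2ccccc2)[CH2:8]O[CH2:4]1` and carries the same labels on the same atoms. Both reactants hold a five-membered ring with one oxygen in it. C2 carries a methyl group in both. In the same step, H8-C8 breaks, C4-H4 breaks and H8-H4 forms, with both hydrogens ending up in one molecule. C8-C9 and C2-C4 gain double-bond character, and C9-C2 drops to a single bond.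

The changed group stands on C9, an atom that neither gives up a hydrogen nor takes one on. C9 is bonded directly to C8, one of the two carbons that give up a hydrogen, and lies two bonds from C4, the other one. The oxygen on C9 is common to both members; what hangs on it is a silicon with three methyl groups in one and a benzene ring in the other.

Open points: How high is the barrier in each member? Does the bond beside the group stretch to the same length as the other breaking bond? How far has each bond come at the saddle point? Where does the step end?

Energy comes up now. Energies are given in electronic energy at ωB97M-V/def2-TZVP//B3LYP-D3(BJ)/def2-SVP in the gas phase, unless something else is named, and a barrier is counted from the reactant at its lowest located minimum. In the calculation, from the phenoxy member to the trimethylsiloxy member the barrier in electronic energy above the reactant at its lowest located minimum at ωB97M-V/def2-TZVP//B3LYP-D3(BJ)/def2-SVP in the gas phase goes up by 1.6 kcal/mol, from 54.6 kcal/mol to 56.2 kcal/mol.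

Now the saddle points, one member at a time. The bond beside the group is H8-C8, and C4-H4 is the other bond that breaks. H8-C8 at the transition state of the trimethylsiloxy member, 1.52 Å, and C4-H4, 1.52 Å, are about the same. For the phenoxy group, H8-C8 at the transition state of the phenoxy member, 1.52 Å, and C4-H4, 1.51 Å, are about the same.

Then progress, which needs a definition. By bond order is meant the Wiberg bond order in the IAO basis, at B3LYP-D3(BJ)/def2-SVP. Which of the two breaking bonds has come further in each member? H8-C8 and C4-H4 are about equally far along at the transition state of the trimethylsiloxy member, and at the transition state of the phenoxy member, H8-C8 and C4-H4 are about equally far along. Setting the two members side by side, with H8-H4 included, the two members are about the same in the H8-H4 distance, the H8-C8 distance, the C4-H4 distance, the share of its change in bond order that H8-H4 has made, the share of its change in bond order that H8-C8 has made and the share of its change in bond order that C4-H4 has made, all at the transition state. Along the path, the transition state is central in both members.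

Where does the step end? On the product side, the reaction energy in electronic energy between the separate, relaxed molecules of the two sides at ωB97M-V/def2-TZVP//B3LYP-D3(BJ)/def2-SVP in the gas phase for the phenoxy member, 17.0 kcal/mol, is lower than that for the trimethylsiloxy member, 18.3 kcal/mol.

How far does the effect hang on the level? Here are the two barriers once more: the barrier in electronic energy above the reactant at its lowest located minimum at B3LYP-D3(BJ)/def2-SVP in the gas phase for the phenoxy member, 51.6 kcal/mol, is lower than that for the trimethylsiloxy member, 53.0 kcal/mol.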